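The bonds to be made and broken can be read from the reaction as drawn, `CC(=O)OC[C:8]#[C:3][CH2:1][O:5][CH:6]=[CH2:4]>>CC(=O)OC[C:8]([CH2:4][CH:6]=[O:5])=[C:3]=[CH2:1]`: C4-C8 forms and O5-C1 breaks. These two are all that forms and breaks; each of the remaining changes is a change of order. Start at C4, the methylene end of the vinyl group. C4 is doubly bonded to C6, and C6 carries O5. O5 is joined to C1, a methylene carbon, and C1 is joined to C3, one carbon of the triple bond. The other carbon of that triple bond is C8, which bears the methylene carbon of the ester group. So the reactant is an open chain of six atoms, running from C4 through C6, O5, C1 and C3 to C8, and its two ends are the atoms that have to bond. The drawn change is a Claisen rearrangement of a propargyl vinyl ether. At the saddle point the reacting atoms form a ring of six atoms, and this ring holds both C4-C8 and O5-C1. On the oxygen side, C6-O5 rises to a double bond and C4-C6 drops to a single bond. C6 is then the carbon of an aldehyde group, and C4 is a methylene carbon standing between C6 and C8. On the other side, C1-C3 rises to a double bond and C3-C8 drops to a double bond. C1, C3 and C8 then make up an allene, with C1 as its methylene end and C3 at its centre. The ester group stays on its methylene carbon at C8, and none of its bonds changes as drawn. How high is the saddle point between these two structures?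

No structure was relaxed in a solvent: each number there rests on single points at the gas-phase geometries and is set against the gas phase; energies are electronic, at B3LYP-D3(BJ)/def2-SVP, the barrier counted from the minimum at the reactant end of the path; 0.5 kcal/mol or less counts as about the same. For this rearrangement the calculation gives a barrier of 27.4 kcal/mol in the gas phase. In the conductor-like model acetonitrile raises the barrier by 0.4 kcal/mol and toluene raises it by 0.2 kcal/mol: both count as about the same as in the gas phase. In SMD acetonitrile raises the barrier by 0.5 kcal/mol and toluene raises it by 0.1 kcal/mol: both count as about the same as in the gas phase. Which of the two continuum models is used, the conductor-like one or SMD, moves the barrier by no more than 0.5 kcal/mol for either solvent. Charges are IAO charges. The labelled atoms are the six of the chain, namely C4 and C6 of the vinyl group, O5 of the ether, the methylene carbon C1, and C3 and C8 of the triple bond; at them C4-C8 forms, O5-C1 breaks, C6-O5 rises to a double bond, C1-C3 rises to a double bond, C4-C6 drops to a single bond and C3-C8 drops to a double bond. Signs aside, the labelled atoms bear 0.14 e more charge at the transition state than at the reactant end of the path. Take 100 steps computed alike whose labelled atoms bear over 0.10 e more charge, signs aside, at the transition state: acetonitrile in the conductor-like model lowers the barrier in 64 of them, leaves it about the same in 20 and raises it in 16; this step is among the 20 with about the same barrier; in SMD acetonitrile leaves this step's barrier about the same.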